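`COC(=O)[CH-:6][S@@+:8](C)[CH2:2][C:1](OC)=[CH2:9]>>COC(=O)[C@@H:6]([CH2:9][C:1](OC)=[CH2:2])[S:8]C`

`COC(=O)[CH-:6][S@@+:8](C)[CH2:2][C:1](c1ccco1)=[CH2:9]>>COC(=O)[C@@H:6]([CH2:9][C:1](c1ccco1)=[CH2:2])[S:8]C`

The two reactions drawn here belong to one class: read from left to right, each is a [2,3]-sigmatropic rearrangement of an allylic sulfonium or ammonium ylide.

The methoxy member and the 2-furyl member share one reacting frame. In each reactant, C6 carries a hydrogen, a formal negative charge and a methyl ester group, and it is bonded to S8. S8 carries a formal positive charge and a methyl group, and it is also bonded to the methylene carbon C2. C2 is bonded to C1, which is joined by a double bond to the terminal methylene carbon C9. The drawn changes are the same in both reactions: a new bond C9-C6 forms and C2-S8 breaks. In the same step, C1-C2 rises to a double bond and C9-C1 drops to a single bond.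

The two reactions differ in one group, the one on C1. The methoxy member has a methoxy group there, attached through its oxygen. The 2-furyl group is a ring of five atoms, four carbons and one oxygen, attached through a carbon next to that oxygen. C1 keeps the same three neighbours from reactant to product, and it stands next to C2, which loses its bond to S8, and next to C9, which gains its bond to C6. Each product is neutral. In it, C6 is bonded to S8, C9, the ester group and its hydrogen, and S8 keeps its methyl group. C9 is bonded to C1, and C1 carries the methoxy or 2-furyl group and a double bond to the terminal methylene carbon C2.

A gap is called only where it is larger than 1.0 kcal/mol; either member's barrier starts from the reactant at its lowest located minimum; the barriers are given at B3LYP-D3(BJ)/def2-SVP, in the gas phase, all of them; no structure is optimised anew for the other kind of energy: geometries and harmonic frequencies are those of B3LYP-D3(BJ)/def2-SVP; 298.15 K and 1 atm, ideal gas, are the conditions of the free energies.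

The methoxy member's barrier stands at 9.8 kcal/mol and the 2-furyl member's at 9.4 kcal/mol in electronic energy, a gap of 0.4 kcal/mol: too close to call.

For the methoxy member the barrier in free energy is 9.5 kcal/mol, for the 2-furyl member it is 7.4 kcal/mol: the 2-furyl member has the lower barrier, by 2.1 kcal/mol.

The barriers move by -0.3 kcal/mol for the methoxy member and by -2.0 kcal/mol for the 2-furyl member between electronic energy and free energy; the gap between the two, counted as the 2-furyl member's barrier less the methoxy member's, changes from -0.4 kcal/mol to -2.1 kcal/mol, by 1.7 kcal/mol.

Over 30 counted pairs, made of 38 reactions of this class, a single barrier moves by a median of 0.7 kcal/mol, the gap of a pair by a median of 0.3 kcal/mol, signs left aside; eight of ten gaps stay within 0.6 kcal/mol; 15 of the pairs have a gap that is called in electronic energy: in free energy the order is kept in 13 of these, turned round in none and too close to call in 2; this pair is among those counted.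

Should a further pair of this class come up, the gap in free energy is usually found within 0.6 kcal/mol of the gap in electronic energy; against a gap's 0.3 kcal/mol, a barrier's own median move is 0.7 kcal/mol: twice as much or more; these numbers are on the change of the kind of energy alone, not on how true the harmonic treatment is.

This pair's gap moves by 1.7 kcal/mol, beyond the allowance of 0.6 kcal/mol; in electronic energy the two are too close to call; in free energy the 2-furyl member has the lower barrier.

How often such an estimate holds was counted on some computed cases of the class; for further cases it may hold less often.

With the geometries unchanged, a better level, ωB97M-V/def2-TZVP, gives electronic barriers of 19.4 kcal/mol for the methoxy member and 15.5 kcal/mol for the 2-furyl member. By those values the 2-furyl member has the lower barrier.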